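In `C[C:7](C)(C)[N:6](O)[C:1](N)=[O:4]` the nitrogen N6 carries three things: the tert-butyl carbon C7, a hydroxyl group, and the carbonyl carbon C1. C1 in turn bears an amino group and the doubly bonded oxygen O4. C7 holds three methyl groups besides its bond to N6.

What has to change to reach `C[C:7](C)(C)[O:4]/[C:1](N)=[N:6]/O`? In the product the tert-butyl group sits on O4, and N6 keeps its hydroxyl group. C7-N6 breaks and C7-O4 forms. N6-C1 rises to a double bond, and C1-O4 drops to a single bond. The amino group on C1 and the three methyl groups on C7 stay where they are.

Which atoms take part at the saddle point? They are C7, N6, C1 and O4, and at the transition state these reacting atoms form a ring of four atoms. The labelled reaction is `C[C:7](C)(C)[N:6](O)[C:1](N)=[O:4]>>C[C:7](C)(C)[O:4]/[C:1](N)=[N:6]/O`.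

How high is the climb to that saddle point? A convention comes before any energy: unless something else is named, an energy here is an electronic energy at B3LYP-D3(BJ)/def2-SVP in the gas phase, and a barrier is counted from the minimum at the reactant end of the path. The saddle point and the minima on both sides were optimised at B3LYP-D3(BJ)/def2-SVP, and every other level enters as a single point on those structures. The geometry's own level yields a 66.1 kcal/mol barrier in electronic energy above the minimum at the reactant end of the path at B3LYP-D3(BJ)/def2-SVP in the gas phase. Across the step it has a reaction energy in electronic energy between the minima at the two ends of the path at B3LYP-D3(BJ)/def2-SVP in the gas phase that comes to 16.5 kcal/mol.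

What does the dispersion term contribute? With the term left out, the calculation finds a 65.4 kcal/mol barrier in electronic energy above the minimum at the reactant end of the path at B3LYP/def2-SVP//B3LYP-D3(BJ)/def2-SVP in the gas phase. As for the difference, at B3LYP-D3(BJ)/def2-SVP, in electronic energy, the D3(BJ) dispersion term moves the barrier, counted from the minimum at the reactant end of the path, by 0.7 kcal/mol, which counts as about the same. The reaction energy is then a reaction energy in electronic energy between the minima at the two ends of the path at B3LYP/def2-SVP//B3LYP-D3(BJ)/def2-SVP in the gas phase that comes to 15.0 kcal/mol.

What does the next level in line give for the same step? Here the result is a 71.4 kcal/mol barrier in electronic energy above the minimum at the reactant end of the path at M06-2X/def2-TZVP//B3LYP-D3(BJ)/def2-SVP in the gas phase. For the shift, set against B3LYP-D3(BJ)/def2-SVP, M06-2X/def2-TZVP//B3LYP-D3(BJ)/def2-SVP raises the barrier, counted from the minimum at the reactant end of the path, by 5.3 kcal/mol, both in electronic energy in the gas phase. The two ends of the path are separated by a reaction energy in electronic energy between the minima at the two ends of the path at M06-2X/def2-TZVP//B3LYP-D3(BJ)/def2-SVP in the gas phase that comes to 13.8 kcal/mol.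

And the remaining level? Computed on the same structures, there is a 68.2 kcal/mol barrier in electronic energy above the minimum at the reactant end of the path at ωB97M-V/def2-TZVP//B3LYP-D3(BJ)/def2-SVP in the gas phase. It comes with a reaction energy in electronic energy between the minima at the two ends of the path at ωB97M-V/def2-TZVP//B3LYP-D3(BJ)/def2-SVP in the gas phase that comes to 14.5 kcal/mol. Set against B3LYP-D3(BJ)/def2-SVP, ωB97M-V/def2-TZVP//B3LYP-D3(BJ)/def2-SVP raises the barrier, counted from the minimum at the reactant end of the path, by 2.1 kcal/mol, both in electronic energy in the gas phase.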